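`CC[C:9]#[N+:1][CH2-:4].C/[N:5]=[CH:6]/CC(F)F`

An ethyl group sits on C9 of `CC[C:9]#[N+:1][CH2-:4]`, and C4 at the other end of that molecule is a methylene carbon; in `C/[N:5]=[CH:6]/CC(F)F`, a methyl group sits on N5, and C6 bears one hydrogen and a difluoroethyl group. The two molecules combine into `CC[C:9]1=[N:1][CH2:4][N:5](C)[C@H:6]1CC(F)F`. As drawn, from left to right, this step is a 1,3-dipolar cycloaddition of a nitrile ylide to an imine. The chain of the ylide runs from C9 through N1 to C4, with a triple bond between C9 and N1, the formal positive charge on N1 and the formal negative charge on C4. The imine has a double bond between N5 and C6. On the product side two bonds are new: C9-C6 forms between the two carbons bearing the ethyl and difluoroethyl groups, and C4-N5 forms between the methylene carbon and the nitrogen bearing the methyl group. C6-N5 drops to a single bond. No pair of bonded atoms comes apart. The new five-membered ring contains C9, N1, C4, N5 and C6, and the triple bond of the ylide appears in it as a carbon-nitrogen double bond. The product carries no formal charges, and C6 is drawn as a stereocentre. Reaction energies are differences between the separate, relaxed molecules of the two sides; the comparison is of electronic energies in the gas phase; only the level of the energy changes: the geometries are those of B3LYP-D3(BJ)/def2-SVP. This step's reaction energy is -56.8 kcal/mol at B3LYP/def2-SVP and -65.3 kcal/mol at B3LYP-D3(BJ)/def2-SVP: the reaction energy shifts by -8.5 kcal/mol. Among the 45 steps counted for this class, the shift has its median at -6.8 kcal/mol; -8.8 kcal/mol to -5.6 kcal/mol holds eight of ten; this step, one of those counted, lies inside that span. For a further step of this class, the class's rule gives its reaction energy at B3LYP-D3(BJ)/def2-SVP as the one at B3LYP/def2-SVP less 6.8 kcal/mol, usually to within 2.0 kcal/mol, as far as that span reaches from the median; the margin tells how well the one level can stand in for the other in this class, not how accurate either is. For this step the rule yields -56.8 kcal/mol less 6.8 kcal/mol, that is -63.6 kcal/mol, against -65.3 kcal/mol at B3LYP-D3(BJ)/def2-SVP, a gap of 1.7 kcal/mol, inside the margin.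

How often such an estimate holds was counted on some computed cases of the class; for further cases it may hold less often.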